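The bonds to be made and broken can be read from `CC[C:3]([CH2:6][O:9][CH:2]=[CH2:7])=[CH2:4]>>CC[C:3](=[CH2:6])[CH2:4][CH2:7][CH:2]=[O:9]`. C7-C4 forms and O9-C6 breaks. One carbon-carbon bond comes in, and one carbon-oxygen bond goes out.

What do these atoms carry at the start? The reactant `[CH2:7]=[CH:2][O:9][CH2:6][C:3](=[CH2:4])CC` is an ether with O9 at its centre. On one side, O9 is joined to C6, a methylene group attached to C3. C3 bears the ethyl group and a double bond to the terminal methylene C4. On the other side, O9 is joined to C2, which bears a double bond to the terminal methylene C7. The two carbon-carbon double bonds of the reactant are therefore C3-C4 and C7-C2, one on each side of the oxygen.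

What must happen to the remaining bonds? C2-O9 rises to a double bond. C6-C3 rises to a double bond. C7-C2 drops to a single bond. C3-C4 drops to a single bond.

What comes out at the far end? The product `[CH2:6]=[C:3](CC)[CH2:4][CH2:7][CH:2]=[O:9]` is an aldehyde, with O9 as the carbonyl oxygen on C2. The link from C2 to C3 runs through C7 and C4. C3 still bears the ethyl group, and its double bond now leads to the terminal methylene C6.

What shape do the reacting atoms take on the way? In the reactant they stand in an open chain, C4, C3, C6, O9, C2, C7, with C4 and C7 as its two ends. Neither the reactant nor the product as drawn holds a ring. At the saddle point, the reacting atoms form a ring of six atoms in a chair. The ethyl group stands outside that ring.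

How high is the pass between these two structures?

Each number in a solvent rests on single points at the gas-phase geometries, in electronic energy at B3LYP-D3(BJ)/def2-SVP, and is set against the gas phase; the barrier is counted from the minimum at the reactant end of the path; up to 0.5 kcal/mol counts as about the same. The calculation gives this step a barrier of 27.8 kcal/mol in the gas phase.

For acetonitrile, the conductor-like model lowers the barrier by 1.1 kcal/mol; SMD lowers it by 1.0 kcal/mol. For toluene, the conductor-like model lowers the barrier by 0.6 kcal/mol; SMD lowers it by 0.8 kcal/mol. In the conductor-like model the barrier comes out about the same in acetonitrile and in toluene: 0.5 kcal/mol apart.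

By charge is meant the IAO charge. The labelled atoms are C4, C3, C6, O9, C2 and C7, the open chain of the reactant as drawn: C7-C4 forms between its ends, O9-C6 breaks, C2-O9 and C6-C3 rise to double bonds, and C7-C2 and C3-C4 drop to single bonds. Signs aside, the labelled atoms bear about as much charge at the transition state as at the reactant end of the path. In every 100 steps computed alike whose labelled atoms bear about as much charge, signs aside, at the transition state, acetonitrile in the conductor-like model lowers the barrier in 51, raises it in 16 and leaves it about the same in 33: this step belongs to the 51 with the lower barrier; in SMD acetonitrile lowers this step's barrier.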